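`C[C:5](=O)[O:4]/[CH:3]=[CH:2]\[CH:9]=[N:7]\c1ccc(C#N)cc1`

Which bonds change in this step, and what does the calculation give for its barrier?

An acetyl group sits on O4, and a phenyl ring with a para cyano group sits on N7, in the step `C[C:5](=O)[O:4]/[CH:3]=[CH:2]\[CH:9]=[N:7]\c1ccc(C#N)cc1>>C[C:5](=O)[N:7](c1ccc(C#N)cc1)/[CH:9]=[CH:2]\[CH:3]=[O:4]`. As drawn, from left to right, this step is a 1,5-shift of an acyl group from oxygen to nitrogen.

The reactant holds an open chain of five atoms, O4, C3, C2, C9 and N7, with one double bond between C2 and C3 and another between C9 and N7. O4 links C3 to the acyl carbon C5, and that unit is an enol ester. C3, C2 and C9 each bear one hydrogen, and these hydrogens stay in place. N7 is an imine nitrogen that bears the aryl ring and no hydrogen. C5 bears a methyl group and a carbonyl oxygen, and both stay on it. The aryl ring and its cyano group keep all their bonds. The two structures are isomers.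

N7-C5 forms and O4-C5 breaks, so C5 passes from the oxygen end of the chain to the nitrogen end. The four bonds inside the chain all remain, each with a new order: C3-O4 rises to a double bond, C2-C3 drops to a single bond, C9-C2 rises to a double bond, and N7-C9 drops to a single bond.

In the product, N7 is an amide nitrogen that bears the acetyl group, the aryl ring and C9, and C3 is an aldehyde carbon with O4 as its carbonyl oxygen.

On geometries from B3LYP-D3(BJ)/def2-SVP throughout: electronic energies in the gas phase, with barriers from the reactant at its lowest located minimum. From B3LYP/def2-SVP to B3LYP-D3(BJ)/def2-SVP this step's barrier goes from 18.7 kcal/mol to 14.0 kcal/mol: by -4.7 kcal/mol. For that change the class's median is -2.5 kcal/mol over 96 steps computed alike; eight of ten lie between -4.8 kcal/mol and -0.6 kcal/mol; this step lies inside that span. In eight of ten or more of these steps the class's median, added to the barrier at B3LYP/def2-SVP, gave the barrier at B3LYP-D3(BJ)/def2-SVP to within 2.3 kcal/mol: on a next step of the class computed alike allow for that much. This step's own sum, 16.2 kcal/mol, misses its barrier at B3LYP-D3(BJ)/def2-SVP by 2.2 kcal/mol: within the allowance; taken as it is, the barrier at B3LYP/def2-SVP misses that at B3LYP-D3(BJ)/def2-SVP by 4.7 kcal/mol; this step is one of the 96 steps counted.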